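Look at the board with me and read this step from left to right: `C[C:4](=[CH2:1])[C:3](F)=[CH2:2].CCOC(=O)C[CH:9]=[O:7]>>CCOC(=O)C[C@@H:9]1[CH2:1][C:4](C)=[C:3](F)[CH2:2][O:7]1`. Seeing those two molecules, the forecaster thought that a carbonyl group would make a poor partner for a neutral diene. As drawn, from left to right, this step is a hetero-Diels-Alder reaction of a diene with a heterodienophile. Partner A is `[CH2:1]=[C:4](C)[C:3](=[CH2:2])F`, which bears C1, C2, C3 and C4, and partner B is `CCOC(=O)C[CH:9]=[O:7]`, which bears O7 and C9.

Get the atoms straight before you go on. C1 and C2 are the methylene ends of the diene, C3 carries the fluorine and C4 carries the methyl group. C9 is the aldehyde carbon and O7 its oxygen, and one methylene joins C9 to the ester group. What must happen? Two bonds form, C1-C9 and C2-O7, and a six-membered ring closes. C4-C3 rises to a double bond, while C1-C4 and C3-C2 drop to single bonds. C9-O7 drops to a single bond.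

Now put yourself in the forecaster's chair. How high should the barrier be? The forecaster reasoned that the fluorine on C3 would pull electron density from the diene. It thought the methyl group on C4 would be a mild donor. It reasoned that the methylene next to the ester group would make C9 a bit more electrophilic. It argued that the loss of entropy on bringing two molecules together would add to the free-energy barrier. The forecaster judged the height of the barrier from those points.

And the new bonds, what should they look like? The forecaster expected C1-C9 to be the more advanced bond, since it pictured the diene end remote from the fluorine as nucleophilic and C9 as electrophilic. The forecaster reasoned that C2-O7 would lag, with the weakly nucleophilic oxygen reaching for the end next to the fluorine. The forecaster guessed a length for each bond. The forecaster reasoned that bond formation would be only partly advanced, and it concluded that the transition state would be central.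

Now you can open the calculation. Its ground rules come in one breath: unless the sentence names something else, read every energy as free energy (low modes after Grimme, 1 atm) at PBE0-D3(BJ)/def2-TZVP on geometries from B3LYP-D3(BJ)/def2-SVP in the gas phase and every barrier as measured from the separated molecules. Charges and bond orders need a convention of their own: by bond order is meant the Wiberg bond order in the IAO basis, by charge the IAO charge, at B3LYP-D3(BJ)/def2-SVP.

What sort of point are you looking at? The saddle point carries a single imaginary frequency of 577i cm-1, and the path has a single stage. The shape is endo, with the reacting atoms forming a ring of six atoms. Which orbital pair lies closer in energy? The gap from the HOMO of partner A to the LUMO of partner B at B3LYP-D3(BJ)/def2-SVP, 5.5 eV, is smaller than the gap from the HOMO of partner B to the LUMO of partner A at B3LYP-D3(BJ)/def2-SVP, 6.3 eV. Does charge move between the two molecules? Partner A has given up 0.22 e of charge at the transition state, and partner B has taken up 0.22 e of charge at the transition state.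

How high is the climb? One set of structures, the saddle point and the minima on both sides as optimised at B3LYP-D3(BJ)/def2-SVP, gives a barrier in free energy (low modes after Grimme, 1 atm) above the separated molecules in the gas phase of 34.2 kcal/mol at B3LYP-D3(BJ)/def2-SVP, 32.6 kcal/mol at PBE0-D3(BJ)/def2-SVP, 41.5 kcal/mol at ωB97M-V/def2-TZVP, 42.2 kcal/mol at ωB97X-D/def2-TZVP and 36.3 kcal/mol at PBE0-D3(BJ)/def2-TZVP. The blind forecast of 29.0 kcal/mol for the barrier in free energy (low modes after Grimme, 1 atm) above the separated molecules at PBE0-D3(BJ)/def2-TZVP//B3LYP-D3(BJ)/def2-SVP in the gas phase turned out 7.3 kcal/mol too low. Over the whole step, the calculation finds a reaction energy that comes to -10.4 kcal/mol in free energy (low modes after Grimme, 1 atm) between the separate, relaxed molecules of the two sides at PBE0-D3(BJ)/def2-TZVP//B3LYP-D3(BJ)/def2-SVP in the gas phase.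

Back to the saddle point and its two new bonds. The optimised structure has C1-C9 at 2.00 Å at the transition state. The forecast of 2.10 Å for C1-C9 turned out 0.10 Å too long, which counts as a hit. Next comes the carbon-oxygen contact, where you read C2-O7 at 2.08 Å. The forecast of 2.30 Å for C2-O7 turned out 0.22 Å too long. What do you have for scale? The computed path ends with C1-C9 at 1.53 Å at the product end of the path and C2-O7 at 1.41 Å.

How far have the new bonds come? In the saddle point you read a C1-C9 bond order of 0.50 at the transition state and a C2-O7 bond order of 0.33. The carbonyl shows a C9-O7 bond order of 1.44. C1-C9 stands at 51% of its change in bond order, and C2-O7 stands at 33% of its change in bond order. The two forming bonds have made 42% of their change in bond order on average. The blind forecast that the transition state would be central holds: the transition state is central.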